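In `c1ccc([C:4]2=[N:1][C@@H:9](c3ncco3)[CH2:8]2)cc1>>c1ccc([C:4](/[N:1]=[CH:9]/c2ncco2)=[CH2:8])cc1`, C8-C9 breaks, C4-N1 drops to a single bond, and C8-C4 and N1-C9 each rise to a double bond. The reactant is a four-membered ring with the atoms N1, C4, C8 and C9 in sequence around it: C4 and N1 are joined by a double bond, and the other three ring bonds are single. C4 carries the phenyl ring, C8 is a methylene carbon, and C9 carries one hydrogen and an oxazole ring, joined through the oxazole carbon that stands between nitrogen and oxygen. With four different neighbours, C9 is a stereocentre in the reactant. The one connection cut is C8-C9: the other three bonds keep their atoms and differ in order alone. With C8-C9 broken, C8 keeps its two hydrogens and needs a second bond to C4, while C9 keeps its hydrogen and its oxazole ring and needs a second bond to N1. C4 keeps four bonds by giving up one of the two it shares with N1. In curved-arrow terms, two electron pairs shift around the reactant's ring: the pair of C8-C9 moves in between C8 and C4, and the second pair of the double bond at C4 moves in between N1 and C9. The product is an open chain with the connectivity C8, C4, N1, C9: a double bond, a single bond, a double bond. The phenyl ring stays on C4 and the oxazole ring stays on C9, and neither ring has a bond among those that change. C8 is now a terminal methylene carbon and C9 has three neighbours, so C9 is a stereocentre no longer. As drawn, C4 and the oxazole ring stand on opposite sides of N1-C9. The calculation links the two structures by one saddle point, and the question is how high that saddle point stands.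

No structure was relaxed in a solvent: each number there rests on single points at the gas-phase geometries and is set against the gas phase; energies are electronic, at B3LYP-D3(BJ)/def2-SVP, the barrier counted from the minimum at the reactant end of the path; 0.5 kcal/mol or less counts as about the same. For this ring opening the calculation gives a barrier of 29.2 kcal/mol in the gas phase. For acetonitrile, the conductor-like model raises the barrier by 0.4 kcal/mol; SMD raises it by 1.2 kcal/mol: the first counts as about the same as in the gas phase. For toluene, the conductor-like model raises the barrier by 0.2 kcal/mol; SMD raises it by 0.9 kcal/mol: the first counts as about the same as in the gas phase. Acetonitrile and toluene leave the barrier about where the other does, 0.2 kcal/mol apart, both in the conductor-like model. The charges are IAO charges. In the reactant as drawn, the labelled atoms are N1, the ring nitrogen; C4, the ring carbon bearing the phenyl ring; C8, the ring methylene carbon; and C9, the ring carbon bearing the oxazole ring; C8-C9 breaks, C8-C4 and N1-C9 rise to double bonds, and C4-N1 drops to a single bond. Signs aside, the labelled atoms bear about as much charge at the transition state as at the reactant end of the path. In every 100 steps computed alike whose labelled atoms bear about as much charge, signs aside, at the transition state, acetonitrile in the conductor-like model lowers the barrier in 51, raises it in 16 and leaves it about the same in 33: this step belongs to the 33 with about the same barrier; in SMD acetonitrile raises this step's barrier.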